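Notes to self, one step only. Start at the reactant end of the path, before any bond has started to change. The reaction as drawn, with the reacting atoms labelled: `CC(=O)Oc1cn[c:4]([N:2]=[N+:9]=[N-:8])[n:3]c1>>CC(=O)Oc1cn[c:4]2[n:2][n:9][n:8][n:3]2c1`.

As drawn, from left to right, this step is an azide-tetrazole ring closure.

What is on the page at the start: a pyrimidine, meaning a six-membered ring with two nitrogens separated by one carbon. That carbon is C4, and it carries the azide group. Going out along the chain from C4, the atoms are N2, then N9, then N8. As drawn, N2 has no formal charge, N9 has a plus and N8 has a minus. N2 is double-bonded to N9, and N9 is double-bonded to N8. C4-N2 is drawn as a single bond.

Now the surroundings of the reacting atoms. C4 has three neighbours: N2, N3 and the unlabelled ring nitrogen. N3 is one of the two ring nitrogens and has no substituent in the reactant. Its neighbours are C4 and a ring carbon bearing a hydrogen. That ring carbon is bonded to the carbon that carries the acetoxy group, an acetyl ester attached through its oxygen. So the ester group sits across the ring from C4, and it is on neither reacting atom. The unlabelled ring nitrogen stands in the same position as N3 relative to both the azide group and the ester group, so the two ring nitrogens are equivalent as drawn.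

What has to happen to get to the product: the free end of the azide chain, N8, bonds to the ring nitrogen N3. So N3-N8 forms, and that is the one new bond. No bond breaks as drawn. C4-N2 gains double-bond character. N9-N8 stays between the same two atoms and ends up as a ring bond.

The product has a five-membered ring fused to the six-membered one. The new ring runs C4, N2, N9, N8, N3 and back to C4. Both rings contain C4 and N3, and N3 now has three ring neighbours. The plus on N9 and the minus on N8 are gone from the product as drawn. The ester group is untouched, on the same carbon as in the reactant.

A bond's progress is the share made of its change in Wiberg bond order from end to end of the path; the energies, electronic, in the gas phase, at B3LYP-D3(BJ)/def2-SVP, count from the minimum at the reactant end of the path.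

The barrier comes to 24.8 kcal/mol, the reaction energy to +5.8 kcal/mol.

The saddle point has N3-N8 at 1.94 Å (bond order 0.48).

There the forming bond has come 39% of its way; in its class, 382 steps computed alike, the median is 36% and eight of ten lie between 23% and 39%: this step lies at the upper edge of that span, within a point of its end.

These steps split at their median reaction energy, +0.9 kcal/mol: the half with the lower reaction energies has its saddle points at a median of 25%, the other half at 38%: in this class the bonds have come less far at the saddle points of the steps with the lower reaction energies; this step is of the half with the higher reaction energies.

Over 87 classes computed alike the classes' saddle points lie at a median of 27% in the most downhill third of the classes, by their median reaction energies (-107.9 kcal/mol to -31.5 kcal/mol), of 39% in the middle third and of 51% in the third at the uphill end (-9.5 kcal/mol to +39.7 kcal/mol); this step's class, at +0.9 kcal/mol, stands in the last third; for related steps textbooks know this direction, the more downhill the earlier the saddle point, as the Hammond postulate.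

A next step of this step's class has 13 points to allow for around the class's median: eight of ten or more of its steps keep within that; less far the lower that next step's reaction energy. At the more reliable ωB97M-V/def2-TZVP the median reaction energy for this step's class would be about -5 kcal/mol in place of +0.9 kcal/mol, so over half of the steps counted for it are downhill, not uphill.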